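We start with what sits where: `CCC/[N:2]=[C:4](\CC)[N:8](C)[C:6](C)=O>>CCC[N:2](/[C:4](CC)=[N:8]/C)[C:6](C)=O`. On the left, N2 carries a propyl group and is drawn double to C4. C4 carries an ethyl group, and N8 carries a methyl group and the acetyl group, attached through C6. On the right, the acetyl group stands on N2 beside the propyl group, and N8 carries its methyl group alone. As drawn, from left to right, this step is a 1,3-shift of an acyl group between the two nitrogens of an amidine. As drawn, C6-N2 forms and C6-N8 breaks, C4-N2 drops to a single bond, and N8-C4 rises to a double bond.

Before any number, we ask what one could reason from these structures alone. The forecaster pictured the lone pair on N2 attacking the carbonyl carbon C6. It reasoned that the carbonyl oxygen would accept electron density during that attack. The forecaster argued that a tight cyclic transition state would be costly. It also reasoned that conjugation at N8 would be partly sacrificed before being regained at N2. An electrophilic acyl carbon between two nitrogens should keep the cost within bounds. For the other end of the path, the forecaster judged the two isomers to be nearly degenerate. It expected the product to lie slightly above the reactant, since the acylated nitrogen would then carry the propyl group in place of the methyl group.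

Now we bring in numbers. What follows is electronic energy at ωB97M-V/def2-TZVP on geometries from B3LYP-D3(BJ)/def2-SVP in the gas phase, with each barrier counted from the reactant at its lowest located minimum, wherever nothing else is named. We begin with the bare electronic energy. The calculation gives a barrier of 30.6 kcal/mol above the reactant at its lowest located minimum, in electronic energy at ωB97M-V/def2-TZVP//B3LYP-D3(BJ)/def2-SVP in the gas phase. The blind forecast of 30.0 kcal/mol for the barrier in electronic energy above the reactant at its lowest located minimum at ωB97M-V/def2-TZVP//B3LYP-D3(BJ)/def2-SVP in the gas phase proved 0.6 kcal/mol too low, which counts as a hit.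

We now walk through the other kinds of energy for this one saddle point. Next on the board is a barrier of 28.9 kcal/mol above the reactant at its lowest located minimum, in electronic energy with zero-point energy at ωB97M-V/def2-TZVP//B3LYP-D3(BJ)/def2-SVP in the gas phase. Enthalpy comes after that, with a barrier of 28.9 kcal/mol above the reactant at its lowest located minimum, in enthalpy at ωB97M-V/def2-TZVP//B3LYP-D3(BJ)/def2-SVP in the gas phase. The next quantity is the reversible work per mole of taking the reactant up to the saddle point at fixed temperature and pressure. Our first value of it is a barrier of 29.7 kcal/mol above the reactant at its lowest located minimum, in free energy (harmonic, 1 atm) at ωB97M-V/def2-TZVP//B3LYP-D3(BJ)/def2-SVP in the gas phase. Changing the treatment of the low modes gives a barrier of 29.2 kcal/mol above the reactant at its lowest located minimum, in free energy (low modes after Grimme, 1 atm) at ωB97M-V/def2-TZVP//B3LYP-D3(BJ)/def2-SVP in the gas phase. The standard state is the last thing we vary, and here we write a barrier of 29.7 kcal/mol above the reactant at its lowest located minimum, in free energy (harmonic, 1 M) at ωB97M-V/def2-TZVP//B3LYP-D3(BJ)/def2-SVP in the gas phase. With the low modes treated as before, we write a barrier of 29.2 kcal/mol above the reactant at its lowest located minimum, in free energy (low modes after Grimme, 1 M) at ωB97M-V/def2-TZVP//B3LYP-D3(BJ)/def2-SVP in the gas phase.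

Now we ask where the step leads. The path has a reaction energy of -1.4 kcal/mol between the minima at the two ends of the path, in electronic energy at B3LYP-D3(BJ)/def2-SVP in the gas phase. The step shows a reaction energy of -1.2 kcal/mol between the minima at the two ends of the path, in electronic energy at ωB97M-V/def2-TZVP//B3LYP-D3(BJ)/def2-SVP in the gas phase. The isomers have a reaction energy of -1.0 kcal/mol between the reactant and the product, each at its lowest located minimum, in electronic energy at ωB97M-V/def2-TZVP//B3LYP-D3(BJ)/def2-SVP in the gas phase. The blind forecast of 1.5 kcal/mol for the reaction energy in electronic energy between the reactant and the product, each at its lowest located minimum at ωB97M-V/def2-TZVP//B3LYP-D3(BJ)/def2-SVP in the gas phase proved 2.5 kcal/mol too high.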